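Methyl member: `C[Si](C)(C)[N:2]=[N+:8]=[N-:4].C[C:6](C)=[CH2:7]>>C[Si](C)(C)[N:2]1[N:8]=[N:4][CH2:7][C:6]1(C)C`

Acetyl member: `C[Si](C)(C)[N:2]=[N+:8]=[N-:4].CC(=O)[C:6](C)=[CH2:7]>>CC(=O)[C@:6]1(C)[N:2]([Si](C)(C)C)[N:8]=[N:4][CH2:7]1`

The pair shown is made of two reactions of a single class: from left to right as drawn, a 1,3-dipolar cycloaddition of an azide to an alkene each time.

Single change: where the methyl member has a methyl group on C6, the acetyl member has an acetyl group, bonded through its carbonyl carbon. Left-hand side, for both members: two separate molecules. One is trimethylsilyl azide, a chain N2, N8, N4 with the silicon on N2, a formal plus charge on N8 and a formal minus charge on N4. The other is the alkene, with its double bond C6-C7. C7 is a methylene end. C6 carries two methyl groups in the methyl member, and a methyl group and the acetyl group in the acetyl member. Right-hand side: one molecule, with a ring of five atoms running N2, N8, N4, C7, C6, and the formal charges are gone. Two new bonds stand on that side: N2-C6 forms and N4-C7 forms. N2-N8 drops to a single bond, and C6-C7 drops to a single bond. The changed group sits directly on C6, an atom whose bonds change, on each side: on the left on a carbon of the double bond, on the right on the ring carbon bonded to N2 and C7.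

What is compared throughout is the electronic reaction energy in the gas phase; reactants and products keep the structures optimised at B3LYP-D3(BJ)/def2-SVP, at whichever level their energy is computed; lower means more negative or less positive, and a lower member is named only where the two differ by more than 1.0 kcal/mol; either member's reaction energy is a difference between the separate, relaxed molecules of the two sides: right-hand side less left-hand side.

Taken at B3LYP/def2-SVP, the reaction energy is -10.8 kcal/mol in the methyl member's case and -9.0 kcal/mol in the acetyl member's; the difference comes to 1.8 kcal/mol, and the lower value belongs to the methyl member.

The reaction energies at B3LYP-D3(BJ)/def2-SVP are -20.4 kcal/mol (the methyl member) and -20.5 kcal/mol (the acetyl member), 0.1 kcal/mol from each other: no lower member is named.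

Run the acetyl member's reaction forwards and the methyl member's backwards, on paper: the energy of that exchange is the acetyl member's reaction energy less the methyl member's.

From B3LYP/def2-SVP to B3LYP-D3(BJ)/def2-SVP, -9.6 kcal/mol is the shift of the methyl member's reaction energy and -11.5 kcal/mol that of the acetyl member's; the difference was +1.8 kcal/mol and becomes -0.1 kcal/mol: a change of 1.9 kcal/mol.

From 505 reactions of this class 490 pairs were formed and counted: one reaction energy shifts by 7.2 kcal/mol and a pair's difference by 0.7 kcal/mol (median sizes); in eight pairs out of ten the difference changes by 1.2 kcal/mol at most; a lower member is named at B3LYP/def2-SVP in 353 pairs; at B3LYP-D3(BJ)/def2-SVP that member stays lower in 310, gives way in none, and the call is too close in 43; this pair was itself counted.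

For one more pair from the class, take the difference at B3LYP-D3(BJ)/def2-SVP to be its value at B3LYP/def2-SVP: within 1.2 kcal/mol of that value eight times out of ten; of the 353 ranked pairs the ranking survives in 310; the 0.7 kcal/mol of a difference compares with 7.2 kcal/mol for a reaction energy on its own: at least double; the accuracy of either level is not what these counts test.

This pair's own difference changes by 1.9 kcal/mol between the two settings, outside the rule's 1.2 kcal/mol; the methyl member lies lower at B3LYP/def2-SVP, while at B3LYP-D3(BJ)/def2-SVP no lower member can be named.

How often such an estimate holds was counted on some computed cases of the class; for further cases it may hold less often.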